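How far apart do two kinds of calculation put the barrier of this step, and what should I allow for on the next step like it?

Let us begin with what sits on the reacting atoms in the reaction as drawn: `F[B-:2](F)([CH2:3][CH:7]=[CH2:8])[N+:9](Cc1ccc(Br)cc1)=[CH2:1]>>F[B:2](F)[N:9](Cc1ccc(Br)cc1)[CH2:1][CH2:8][CH:7]=[CH2:3]`.

As drawn, from left to right, this step is a transfer of the allyl group from boron to the imine carbon within the adduct of an allylborane with an imine, over a ring of six, giving an aminoborane.

Take the reactant atom by atom. B2 carries two fluorine atoms and the formal negative charge, and it has two further bonds, one to C3 and one to N9. C3 is the methylene end of the allyl group. It is joined to C7, which bears one hydrogen and is drawn with a double bond to the methylene carbon C8. N9 carries the formal positive charge. Besides B2, it bears a benzyl group whose ring has a bromine atom in the para position, and it is drawn with a double bond to C1, a methylene carbon with no other carbon on it.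

Now the changes. C3-B2 breaks and C8-C1 forms. C8-C7 drops to a single bond, C7-C3 rises to a double bond, and N9-C1 drops to a single bond. At the saddle point in the calculation, the reacting atoms B2, C3, C7, C8, C1 and N9 form a ring of six, a boat. The product bears a new four-carbon chain on N9, running C1, C8, C7, C3, and B2 now bears two fluorine atoms and N9 alone, with no formal charge on either B2 or N9.

Barriers from the reactant at its lowest located minimum, in electronic energy, in the gas phase, on geometries optimised at B3LYP-D3(BJ)/def2-SVP. This step's barrier reads 12.5 kcal/mol at B3LYP-D3(BJ)/def2-SVP and 13.6 kcal/mol at B3LYP-D3(BJ)/def2-TZVP, a move by +1.1 kcal/mol. Computed alike, 192 steps of its class show a median move of +1.4 kcal/mol; the middle eight tenths reach from +1.0 kcal/mol to +1.9 kcal/mol: this step lies inside that span. What carries over to a next step computed alike is the barrier at B3LYP-D3(BJ)/def2-SVP plus the class's median, with an allowance of 0.5 kcal/mol, as an estimate of the barrier at B3LYP-D3(BJ)/def2-TZVP: in the class itself that held for eight of ten or more of the steps. Left as it stands, this step's 12.5 kcal/mol at B3LYP-D3(BJ)/def2-SVP lies 1.1 kcal/mol from its barrier at B3LYP-D3(BJ)/def2-TZVP; the median puts the sum at 13.9 kcal/mol, a distance of 0.3 kcal/mol: within the allowance. The 192 steps counted include this step.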